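Two bonds have to be made in `C1CC1[N+:7](=[CH2:9])[O-:6].C[C:4](C)=[CH2:5]>>C[C:4]1(C)[CH2:9][N:7](C2CC2)[O:6][CH2:5]1`: C9-C4 and O6-C5. C9-N7 drops to a single bond, and C4-C5 drops to a single bond. C9 and O6 belong to the nitrone `[CH2:9]=[N+:7]([O-:6])C1CC1`, where N7 joins them, and C4 and C5 are the two alkene carbons of `[CH2:5]=[C:4](C)C`. C4 carries two methyl groups, and C5 is a methylene end. The product `C[C:4]1(C)[CH2:5][O:6][N:7](C2CC2)[CH2:9]1` holds a five-membered ring of C4, C9, N7, O6 and C5, with the cyclopropyl group on N7. As drawn, from left to right, this step is a 1,3-dipolar cycloaddition of a nitrone to an alkene.

How high is the barrier of this step? Which kind of energy does that number belong to, and from which starting point is it counted? Unless something else is named, an energy here is an electronic energy at ωB97M-V/def2-TZVP on geometries from B3LYP-D3(BJ)/def2-SVP in the gas phase and a barrier is counted from the separated molecules. On this footing the step has a barrier that comes to 17.9 kcal/mol above the separated molecules, in electronic energy at ωB97M-V/def2-TZVP//B3LYP-D3(BJ)/def2-SVP in the gas phase. Zero-point energy is the energy of vibration that a molecule retains even in its lowest vibrational state. With this term included, the step has a barrier that comes to 19.6 kcal/mol above the separated molecules, in electronic energy with zero-point energy at ωB97M-V/def2-TZVP//B3LYP-D3(BJ)/def2-SVP in the gas phase. Enthalpy is the next kind of energy, and here the step shows a barrier that comes to 18.8 kcal/mol above the separated molecules, in enthalpy at ωB97M-V/def2-TZVP//B3LYP-D3(BJ)/def2-SVP in the gas phase. What does free energy make of the same saddle point? The step now shows a barrier that comes to 32.2 kcal/mol above the separated molecules, in free energy (harmonic, 1 atm) at ωB97M-V/def2-TZVP//B3LYP-D3(BJ)/def2-SVP in the gas phase. The barrier, counted from the separated molecules, rises by 14.3 kcal/mol when free energy (harmonic, 1 atm) takes the place of electronic energy at B3LYP-D3(BJ)/def2-SVP in the gas phase. Treatment of the low modes after Grimme brings a barrier that comes to 32.5 kcal/mol above the separated molecules, in free energy (low modes after Grimme, 1 atm) at ωB97M-V/def2-TZVP//B3LYP-D3(BJ)/def2-SVP in the gas phase. The standard state is the remaining choice: its change brings a barrier that comes to 30.3 kcal/mol above the separated molecules, in free energy (harmonic, 1 M) at ωB97M-V/def2-TZVP//B3LYP-D3(BJ)/def2-SVP in the gas phase, and with the low modes after Grimme a barrier that comes to 30.6 kcal/mol above the separated molecules, in free energy (low modes after Grimme, 1 M) at ωB97M-V/def2-TZVP//B3LYP-D3(BJ)/def2-SVP in the gas phase.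

Each of these barriers starts from the separated molecules. The two partners also form a complex, a minimum at the reactant end of the path, and that minimum is a second starting point. There the step has a barrier that comes to 22.1 kcal/mol above the complex of the two partners, in electronic energy at ωB97M-V/def2-TZVP//B3LYP-D3(BJ)/def2-SVP in the gas phase. The free-energy counterpart is a barrier that comes to 26.2 kcal/mol above the complex of the two partners, in free energy (harmonic, 1 atm) at ωB97M-V/def2-TZVP//B3LYP-D3(BJ)/def2-SVP in the gas phase. How far apart do the two zeros lie? Counted from the complex of the two partners the barrier in electronic energy at B3LYP-D3(BJ)/def2-SVP in the gas phase is 6.5 kcal/mol higher than counted from the separated molecules. Keep basis-set superposition in mind: with a double-zeta basis, partners that sit close use each other's basis functions, so the complex and the saddle point both come out a few kcal/mol too low relative to the separated molecules.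

Where does the step lead? The path ends at the minimum of the ring product. The step has a -16.8 kcal/mol reaction energy between the minima at the two ends of the path, in electronic energy at B3LYP-D3(BJ)/def2-SVP in the gas phase. It also has a -23.1 kcal/mol reaction energy between the minima at the two ends of the path, in electronic energy at ωB97M-V/def2-TZVP//B3LYP-D3(BJ)/def2-SVP in the gas phase.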